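`O=C[C:2](=[CH2:8])[CH2:1][S:7][C:5]#[N:6]>>O=C[C:2]([CH2:8][N:6]=[C:5]=[S:7])=[CH2:1]`

`C[C:2](=[CH2:8])[CH2:1][S:7][C:5]#[N:6]>>C[C:2]([CH2:8][N:6]=[C:5]=[S:7])=[CH2:1]`

Taken from left to right as drawn, each of the two reactions is a [3,3]-sigmatropic rearrangement of an allylic cyanate or thiocyanate to an isocyanate or isothiocyanate.

The single change between the two structures is the group on C2: a formyl group in the formyl member, a methyl group in the methyl member. On the left-hand side each member is an allylic thiocyanate, with S7 bonded to the methylene carbon C1 and C5 triply bonded to N6. On the right-hand side each is an allylic isothiocyanate, with N6 bonded to the methylene carbon C8. For both members, N6-C8 is a new bond and S7-C1 is lost. C2-C8 drops to a single bond and C1-C2 rises to a double bond. C5-S7 rises to a double bond, and N6-C5, triple on the left-hand side, is double on the right-hand side. On each side the changed group sits on C2, itself an atom whose bonds change, and C2 stands next to C1 and C8, the carbons of the bond lost and the bond formed.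

Gas phase and electronic energy are common to the four reaction energies; at neither level is a structure relaxed again: reactants and products stand as optimised at B3LYP-D3(BJ)/def2-SVP; lower means more negative or less positive, and a lower member is named only where the two differ by more than 1.0 kcal/mol; both reaction energies are defined alike: the difference between the reactant and the product, each at its lowest located minimum, with the left-hand side subtracted. For the reaction energy at M06-2X/def2-TZVP the calculation returns -3.5 kcal/mol for the formyl member and -5.7 kcal/mol for the methyl member: the methyl member is lower in reaction energy by 2.2 kcal/mol. At ωB97M-V/def2-TZVP the formyl member shows a reaction energy of -1.9 kcal/mol, the methyl member one of -3.8 kcal/mol; the two differ by 1.9 kcal/mol, with the methyl member the lower. The methyl member's reaction energy less the formyl member's equals the energy of an exchange on paper, in which the methyl member's reaction runs forwards and the formyl member's backwards. From M06-2X/def2-TZVP to ωB97M-V/def2-TZVP, +1.6 kcal/mol is the shift of the formyl member's reaction energy and +1.9 kcal/mol that of the methyl member's; the difference between the two changes by 0.3 kcal/mol, from -2.2 kcal/mol to -1.9 kcal/mol. In this class, where 212 pairs of 155 reactions are counted, by size, reaction energies shift by 1.6 kcal/mol in the median and differences change by 0.4 kcal/mol; eight in ten differences change by no more than 0.7 kcal/mol; 150 pairs can be ranked at M06-2X/def2-TZVP, and at ωB97M-V/def2-TZVP the ranking is unchanged in 143, reversed in none and lost, as too close, in 7; the pairs counted for the class include this pair. For one more pair from the class, no correction is applied: the difference at M06-2X/def2-TZVP is taken over at ωB97M-V/def2-TZVP, and eight times out of ten that misses by 0.7 kcal/mol or less; the lower member stays the lower in 143 of 150 pairs that can be ranked; one reaction energy alone shifts by 1.6 kcal/mol in the median, at least double the 0.4 kcal/mol of a difference; the accuracy of either level is not what these counts test. Held against that rule, this pair's difference changes by 0.3 kcal/mol, within the rule's 0.7 kcal/mol; the methyl member stays the lower member, at M06-2X/def2-TZVP and at ωB97M-V/def2-TZVP.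

How often such an estimate holds was counted on some computed cases of the class; for further cases it may hold less often.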